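`COC(=O)[C:7]1=[C:1](OC(C)C)[N:6](C)[C:10](=[O:4])[C:2]1=[O:3]`

The bonds that have to break are N6-C10 and C10-C2, and no bond between new partners forms: `COC(=O)[C:7]1=[C:1](OC(C)C)[N:6](C)[C:10](=[O:4])[C:2]1=[O:3]>>COC(=O)[C:7](/[C:1](OC(C)C)=[N:6]/C)=[C:2]=[O:3].[C-:10]#[O+:4]`.

As drawn, from left to right, this step is a loss of carbon monoxide from a pyrrole-2,3-dione to an imidoylketene.

What does the reactant hold? It is a five-membered ring of C7, C1, N6, C10 and C2, with a double bond between C7 and C1. C10 carries O4 and C2 carries O3, each as a carbonyl group, and these two carbonyl carbons are neighbours in the ring.

What sits at the reacting atoms? N6 bears a methyl group, C1 an isopropoxy group, bound through its oxygen, and C7 a methyl ester group.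

Which atoms leave? C10 and O4 leave as a pair, bonded to nothing else. They are the second product, carbon monoxide, in which C10 has the formal negative charge and O4 the formal positive one. The bond C10-O4 is double in the ring and drawn triple in this product.

What becomes of the atoms left behind? With C10 gone, the ring is open, and N6, C1, C7 and C2 form a chain. N6-C1 rises to a double bond, and N6 has two neighbours in place of three. C7-C1 drops to a single bond. C2-C7 rises to a double bond. C2 is the central carbon of the ketene, doubly bonded to C7 and to O3.

All barriers rest on electronic energies from B3LYP-D3(BJ)/def2-SVP; as its zero a barrier has the reactant at its lowest located minimum; the geometries are those optimised in the gas phase, and a solvent model enters by single-point energies on them.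

This step's barrier stands at 47.0 kcal/mol in the gas phase and at 50.0 kcal/mol in a conductor-like polarizable continuum model of toluene; the shift with the change of medium is +3.0 kcal/mol.

Taking the 245 counted steps of the class together, eight of ten shifts lie from +2.1 kcal/mol to +3.2 kcal/mol, around a median of +2.8 kcal/mol; this step belongs to those counted and lies within that span.

Turning to a further step of this class, the estimate of the barrier in the conductor-like model of toluene is the value in the gas phase plus 2.8 kcal/mol; the margin on that is 0.7 kcal/mol, the farthest that the span runs from its median; no error of a continuum model is in that margin, only the spread of the shift.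

Worked through for this step, 47.0 kcal/mol plus 2.8 kcal/mol equals 49.8 kcal/mol; in the conductor-like model of toluene the calculation finds 50.0 kcal/mol, a distance of 0.2 kcal/mol, inside the margin; without the 2.8 kcal/mol of the rule the gap is 3.0 kcal/mol.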